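`CCC/[C:7](C)=[S+:3]/[O-:5].COC(=O)[CH:1]=[CH2:2]`

The bonds of this step change in a ring of five reacting atoms at the saddle point, C7, S3, O5, C2 and C1, and the reaction as drawn is `CCC/[C:7](C)=[S+:3]/[O-:5].COC(=O)[CH:1]=[CH2:2]>>CCC[C@@:7]1(C)[S:3][O:5][CH2:2][C@@H:1]1C(=O)OC`. As drawn, from left to right, this step is a 1,3-dipolar cycloaddition of a sulfine (a thiocarbonyl oxide) to an alkene. This sulfine has two forms, and this step starts from the one with the larger group on carbon across from the oxygen; its barrier and reaction energy count from that form alone. The sulfine `CCC/[C:7](C)=[S+:3]/[O-:5]` carries a propyl group and a methyl group on C7. Its C7 is double-bonded to S3, which bears the formal positive charge, and S3 is bonded to O5, which bears the formal negative charge. The alkene is methyl acrylate, `COC(=O)[CH:1]=[CH2:2]`: C1 carries the methoxycarbonyl group and one hydrogen, and C2 is the methylene end. C7-C1 and O5-C2 form. C7-S3 drops to a single bond, and C1-C2 drops to a single bond. The transition state is exo, with the ester carbonyl group s-trans to the reacting C1-C2 double bond. In the product `CCC[C@@:7]1(C)[S:3][O:5][CH2:2][C@@H:1]1C(=O)OC`, S3 and O5 are neutral members of the new ring; C7 bears the propyl and methyl groups, C1 bears the methoxycarbonyl group and one hydrogen, C2 bears two hydrogens, and C7 and C1 are stereocentres. Both barriers count from the separated molecules, at B3LYP-D3(BJ)/def2-SVP in the gas phase, with geometries and harmonic frequencies of that level; in this class two molecules meet at the saddle point. To the electronic barrier is added the change in zero-point energy, the energy that a molecule's vibrations keep even at absolute zero. The electronic barrier of this step, 8.5 kcal/mol, becomes 10.2 kcal/mol with zero-point energy: the correction amounts to +1.7 kcal/mol. +1.5 kcal/mol is the median correction over 491 of the class's steps, and +1.3 kcal/mol to +1.8 kcal/mol holds four in five of them; the step told here lies inside that range. An estimate for a further step of the class: its electronic barrier and 1.5 kcal/mol on top, give or take 0.3 kcal/mol; at least four counted steps in five bear that out. For this step the sum is 10.0 kcal/mol, the computed barrier 10.2 kcal/mol: a gap of 0.2 kcal/mol, inside the margin. A basis as small as def2-SVP describes oxidised sulfur poorly. With the geometries unchanged, a better level, ωB97M-V/def2-TZVP, gives this step an electronic barrier of 20.2 kcal/mol.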